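The bonds that have to be made in `C[C:5]#[N+:4][CH2-:9].C[C:6]#[C:2]c1c(F)c(F)c(F)c(F)c1F>>C[C:5]1=[N:4][CH2:9][C:2](c2c(F)c(F)c(F)c(F)c2F)=[C:6]1C` are C5-C6 and C9-C2, and no bond is drawn as breaking. As drawn, from left to right, this step is a 1,3-dipolar cycloaddition of a nitrile ylide to an alkyne. In the nitrile ylide `C[C:5]#[N+:4][CH2-:9]`, C5 carries a methyl group and a triple bond to N4. N4 bears the formal positive charge and a single bond to C9, and C9 is a methylene end with the formal negative charge. N4 thus stands in the middle of a three-atom chain, and the two ends of that chain, C5 and C9, are the atoms that take up the alkyne. The alkyne `C[C:6]#[C:2]c1c(F)c(F)c(F)c(F)c1F` has its triple bond between C6 and C2. C6 carries a methyl group, and C2 carries a pentafluorophenyl ring, with a fluorine atom on each of the five ring carbons that have no other partner. C5-C6 forms between the two carbons that bear methyl groups, and C9-C2 forms between the methylene carbon and the carbon that bears the aryl ring. The product `C[C:5]1=[N:4][CH2:9][C:2](c2c(F)c(F)c(F)c(F)c2F)=[C:6]1C` is neutral and holds a new five-membered ring made up of C5, N4, C9, C2 and C6. In that ring C5 has a double bond to N4, and the triple bond C6-C2 is now a double bond.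
The geometries come from B3LYP-D3(BJ)/def2-SVP; the barriers, electronic energies in the gas phase, count from the complex of the two partners. Between B3LYP-D3(BJ)/def2-SVP and B3LYP-D3(BJ)/def2-TZVP this step's barrier moves by +0.2 kcal/mol: from 9.7 kcal/mol to 9.9 kcal/mol. The moves of 61 steps computed alike in its class have the median +0.4 kcal/mol; eight of ten of those steps lie between -0.1 kcal/mol and +0.6 kcal/mol: this step lies inside that span. The class's median move is small, +0.4 kcal/mol, so it is the allowance that counts; the barrier at B3LYP-D3(BJ)/def2-TZVP of a next step computed alike is estimated by its barrier at B3LYP-D3(BJ)/def2-SVP with the class's median added, give or take 0.5 kcal/mol: eight of ten or more of the steps counted came within the allowance. This step's own two misses: 0.2 kcal/mol with nothing added, 0.2 kcal/mol with the median added (10.1 kcal/mol against 9.9 kcal/mol); the second is within the allowance. The 61 steps counted include this step.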